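Question: how high is the barrier for the addition of `C#[N+][O-]` to `O=C1C=C(Cl)CCC1`, and what does that word mean once the starting point and the method are named?

Read the structures as drawn. In `O=C1CCC[C:3](Cl)=[CH:7]1` the carbons C3 and C7 share the double bond inside the carbon ring. C3 carries the chlorine and a ring methylene group; C7 carries one hydrogen and sits next to the carbonyl carbon. In `[CH:1]#[N+:4][O-:6]` the carbon C1 bears a hydrogen and is joined to N4, and N4 is joined to O6. The bond C1-C3 forms and the bond O6-C7 forms, giving `O=C1CCC[C@:3]2(Cl)[CH:1]=[N:4][O:6][C@H:7]12`. C3-C7 drops to a single bond, and C1-N4 drops from a triple to a double bond. The reacting atoms make a ring of five atoms at the transition state.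

The forecaster reasoned that a small, unsubstituted dipole should add easily in itself. It reasoned that the trisubstituted ring alkene would resist, since C3 becomes a quaternary carbon bearing chlorine. The forecaster thought that the carbonyl group would help the carbon-carbon bond to form and would offset part of that cost. For the reaction energy, the forecaster argued that the trade of two pi bonds for two sigma bonds should release much energy. It expected the lost conjugation with the carbonyl group and the fused ring system to take something away from that.

A convention comes before any energy: energies are given in electronic energy at ωB97M-V/def2-TZVP//B3LYP-D3(BJ)/def2-SVP in the gas phase, unless something else is named, and a barrier is counted from the separated molecules. For the saddle point the calculation gives a barrier of 19.2 kcal/mol in electronic energy above the separated molecules at ωB97M-V/def2-TZVP//B3LYP-D3(BJ)/def2-SVP in the gas phase. On the height of the climb, the blind forecast of 15.0 kcal/mol for the barrier in electronic energy above the separated molecules at ωB97M-V/def2-TZVP//B3LYP-D3(BJ)/def2-SVP in the gas phase came out 4.2 kcal/mol too low. The two sides of the equation are separated by a reaction energy of -39.8 kcal/mol in electronic energy between the separate, relaxed molecules of the two sides at ωB97M-V/def2-TZVP//B3LYP-D3(BJ)/def2-SVP in the gas phase. The blind forecast of -40.0 kcal/mol for the reaction energy in electronic energy between the separate, relaxed molecules of the two sides at ωB97M-V/def2-TZVP//B3LYP-D3(BJ)/def2-SVP in the gas phase came out 0.2 kcal/mol too low, which counts as a hit.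

Now the starting point of the count. The two partners form a complex, and from there the same saddle point shows a barrier of 23.1 kcal/mol in electronic energy above the complex of the two partners at ωB97M-V/def2-TZVP//B3LYP-D3(BJ)/def2-SVP in the gas phase. At the level of the geometry, counted from the complex of the two partners the barrier in electronic energy at B3LYP-D3(BJ)/def2-SVP in the gas phase is 5.9 kcal/mol higher than counted from the separated molecules. One caution: in a basis of this size each partner borrows the other's basis functions once the two are close, which lowers the complex and the transition state by a few kcal/mol against the separated molecules (basis-set superposition).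

Next the method, with the geometries kept as they are: the barrier in electronic energy above the separated molecules in the gas phase, always with the saddle point and the minima on both sides as optimised at B3LYP-D3(BJ)/def2-SVP, comes to 14.1 kcal/mol at B3LYP-D3(BJ)/def2-SVP, 19.3 kcal/mol at B3LYP/6-31G(d), 14.0 kcal/mol at PBE0-D3(BJ)/def2-SVP, 16.6 kcal/mol at PBE0-D3(BJ)/def2-TZVP and 19.2 kcal/mol at ωB97M-V/def2-TZVP. Against the geometry's own level, going from B3LYP-D3(BJ)/def2-SVP to B3LYP/6-31G(d)//B3LYP-D3(BJ)/def2-SVP, in electronic energy in the gas phase, raises the barrier, counted from the separated molecules, by 5.2 kcal/mol. With the other functional, going from B3LYP-D3(BJ)/def2-SVP to PBE0-D3(BJ)/def2-SVP//B3LYP-D3(BJ)/def2-SVP, in electronic energy in the gas phase, moves the barrier, counted from the separated molecules, by 0.1 kcal/mol, which counts as about the same, and going from B3LYP-D3(BJ)/def2-SVP to PBE0-D3(BJ)/def2-TZVP//B3LYP-D3(BJ)/def2-SVP, in electronic energy in the gas phase, raises the barrier, counted from the separated molecules, by 2.5 kcal/mol.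

The medium comes at the end. For acetonitrile, going from the gas phase to the SMD (solvation model based on density) continuum model of acetonitrile at B3LYP-D3(BJ)/def2-SVP, in electronic energy, moves the barrier, counted from the separated molecules, by 0.3 kcal/mol, which counts as about the same. For toluene, going from the gas phase to the SMD (solvation model based on density) continuum model of toluene at B3LYP-D3(BJ)/def2-SVP, in electronic energy, moves the barrier, counted from the separated molecules, by 0.8 kcal/mol, which counts as about the same.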